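`C[N:3]=[N+:7]=[N-:1].COC(=O)[C:8](OC(C)=O)=[CH2:4]`

Five atoms make up the ring in which the bonds change: N3, N7 and N1 of the azide `C[N:3]=[N+:7]=[N-:1]`, and C8 and C4 of the alkene `[CH2:4]=[C:8](OC(C)=O)C(=O)OC`. N3 carries the methyl group; N1 is the free end of the azide. C8 carries both the acetoxy group and the methyl ester group; C4 is the methylene end. The N3-C8 bond forms and the N1-C4 bond forms, and the ring of `COC(=O)[C@@:8]1(OC(C)=O)[CH2:4][N:1]=[N:7][N:3]1C` is closed. C8-C4 and N3-N7 each drop to a single bond in the same step.

How high is the saddle point of this step, and what does such a height refer to? A convention comes before any value: energies are given in electronic energy at ωB97M-V/def2-TZVP//B3LYP-D3(BJ)/def2-SVP in the gas phase, unless something else is named, and a barrier is counted from the separated molecules. In the calculation the step has a barrier of 16.7 kcal/mol in electronic energy above the separated molecules at ωB97M-V/def2-TZVP//B3LYP-D3(BJ)/def2-SVP in the gas phase.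

What does the zero-point energy do to this value? The answer is that going from electronic energy to electronic energy with zero-point energy at B3LYP-D3(BJ)/def2-SVP in the gas phase moves the barrier, counted from the separated molecules, by 1.0 kcal/mol, which counts as about the same.

What does the step to enthalpy do? Here going from electronic energy to enthalpy at B3LYP-D3(BJ)/def2-SVP in the gas phase moves the barrier, counted from the separated molecules, by 0.4 kcal/mol, which counts as about the same, and the computed result is a barrier of 17.0 kcal/mol in enthalpy above the separated molecules at ωB97M-V/def2-TZVP//B3LYP-D3(BJ)/def2-SVP in the gas phase.

What happens on the way to free energy? With all vibrations taken as harmonic, going from electronic energy to free energy (harmonic, 1 atm) at B3LYP-D3(BJ)/def2-SVP in the gas phase raises the barrier, counted from the separated molecules, by 14.0 kcal/mol. The same saddle point then has a barrier of 30.7 kcal/mol in free energy (harmonic, 1 atm) above the separated molecules at ωB97M-V/def2-TZVP//B3LYP-D3(BJ)/def2-SVP in the gas phase.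

Does the treatment of the low modes matter? With that treatment in place the model yields a barrier of 31.1 kcal/mol in free energy (low modes after Grimme, 1 atm) above the separated molecules at ωB97M-V/def2-TZVP//B3LYP-D3(BJ)/def2-SVP in the gas phase.

Which standard state is meant? The standard state of a free energy for dissolved species is a concentration of one mole per litre for each of them, in place of the pressure of one atmosphere that is used for gases. With the low modes treated after Grimme, the change of standard state leads to a barrier of 29.2 kcal/mol in free energy (low modes after Grimme, 1 M) above the separated molecules at ωB97M-V/def2-TZVP//B3LYP-D3(BJ)/def2-SVP in the gas phase. For the harmonic treatment, the step is found to have a barrier of 28.8 kcal/mol in free energy (harmonic, 1 M) above the separated molecules at ωB97M-V/def2-TZVP//B3LYP-D3(BJ)/def2-SVP in the gas phase.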